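On seeing the reactant `C[N:5](N)[C:6](=[O:9])[CH2:8][C:4]#N` and the two products, `C=C=O` and `CN(N)C#N`, the forecaster thought of a tight ring of reacting atoms in which the cyano group would have to move from the methylene carbon to the amide nitrogen. The forecaster reasoned that the cyano carbon would bridge these two atoms with poor overlap, and it reasoned that this should make the barrier a costly one. The forecaster argued that two things should ease the cost. In the forecaster's view the cyano carbon would be a good group to migrate, because its pi system could take up the nitrogen lone pair. The forecaster thought that the amino group next door would make that nitrogen a keener nucleophile. It reasoned from the usual run of such ketene-forming eliminations and expected the barrier to fall toward the cheaper side of them.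

On geometry, the forecaster pictured the amide bond as substantially broken at the transition state, with the nitrogen expected to swing toward the cyano carbon. The forecaster expected the new bond from nitrogen to the cyano carbon to be only partly made there, still well beyond its final length. The forecaster judged that a step costing so much energy should have a transition state looking like the products, and it guessed a late one.

Now the structures as drawn. In the reactant, N5 carries a methyl group and an amino group and is bonded to the carbonyl carbon C6. C6 bears O9 and is bonded to the methylene carbon C8, which holds the cyano carbon C4. In the products, N5 and C4 are bonded in one molecule, and O9, C6 and C8 make up the other. So N5-C4 forms, while C8-C4 breaks and N5-C6 breaks. C8-C6 rises to a double bond. At the transition state the reacting atoms N5, C6, C8 and C4 make a ring of four.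

Bond orders (Wiberg, IAO basis) and IAO charges are ours, at B3LYP-D3(BJ)/def2-SVP on the geometries of the RGD1 data set. The saddle point and the energies are that set's own: electronic energies at B3LYP-D3/TZVP in the gas phase, each side as the set optimised it, each molecule on its own. The set assigned the saddle point to this reaction with a trained classifier, and it reports no path followed from it at a DFT level.

The new bond is the place to look at the saddle point, where the optimised structure has an N5-C4 distance of 1.50 Å at the transition state. The forecast of 1.85 Å for N5-C4 was 0.35 Å too long. Its bond order tells how much of a bond that is: the calculation finds N5-C4 with a bond order of 0.84.

Next comes the amide bond, for which the same structure shows an N5-C6 distance of 1.69 Å. On that distance, the forecast of 2.10 Å for N5-C6 was 0.41 Å too long. The third side of the ring is the bond that holds the cyano group to the methylene carbon, with a C8-C4 distance of 1.96 Å. Setting the two breaking bonds side by side, the bond order of C8-C4 at the transition state, 0.44, is smaller than that of N5-C6, 0.64. The part that goes on to be ketene has C8-C6 with a bond order of 1.26 at the transition state and C6-O9 with a bond order of 1.86.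

How far has each bond come? For the forming bond, N5-C4 has made 70% of its change in bond order. For the two breaking ones, C8-C4 has made 58% of its change in bond order, and N5-C6 has made 49% of its change in bond order. Across the set, the three forming and breaking bonds have made 59% of their change in bond order on average. As to where the saddle point stands between the two sides, the blind forecast that the transition state would be late does not hold: the transition state is central.

That leaves the energies. The products come out with a reaction energy that comes to 43.4 kcal/mol. For the way back the data set has a 38.3 kcal/mol reverse barrier above the separate products. In the forward direction the computed result is a barrier above the reactant that comes to 81.8 kcal/mol. The blind forecast of 85.0 kcal/mol for the barrier was 3.2 kcal/mol too high.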